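`CC(C)(C)[n:3]1[n:9][cH:2][n:7][n:6]1>>CC(C)(C)[N-:3][N+:9]#[CH:2].[N:7]#[N:6]`

`c1cncc(-[n:3]2[n:9][cH:2][n:7][n:6]2)c1>>c1cncc([N-:3][N+:9]#[CH:2])c1.[N:7]#[N:6]`

Read from left to right, both reactions drawn here are of one class: each is a loss of dinitrogen from a 2-substituted tetrazole to a nitrile imine.

The single change between the two structures is the group on N3: the tert-butyl member carries a tert-butyl group there, and the 3-pyridyl member carries a pyridine ring, bound through the ring carbon meta to the pyridine nitrogen. Each reactant is a tetrazole, a five-membered ring of one carbon atom and four nitrogen atoms. Going round the ring from the substituted nitrogen, the atoms are N3, N9, C2, N7 and N6, and N6 is bonded back to N3. C2 bears the one ring hydrogen. In both members two ring bonds break, C2-N7 and N3-N6, and no bond forms between atoms that were apart. The ring opens at these two places and gives two fragments. N6 and N7 depart as dinitrogen, joined by a triple bond. N3, N9 and C2 stay as a chain, with N9 joined to C2 by a triple bond, N9 formally positive and N3 formally negative. The changed group sits directly on a reacting atom: N3 is one end of the breaking bond N3-N6, and it stays bound to that group in the nitrile imine. The atoms of the group itself carry no label and belong to none of these bonds.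

No lower barrier is named where the two lie within 1.0 kcal/mol; no structure is optimised anew for either level: the geometries are those of B3LYP-D3(BJ)/def2-SVP; for either member a barrier is the height above the reactant at its lowest located minimum; all barriers here are electronic energies in the gas phase.

The barriers at B3LYP/def2-SVP are 45.2 kcal/mol for the tert-butyl member and 38.9 kcal/mol for the 3-pyridyl member, a gap of 6.3 kcal/mol with the 3-pyridyl member as the lower.

The tert-butyl member's barrier stands at 45.5 kcal/mol and the 3-pyridyl member's at 39.2 kcal/mol at B3LYP-D3(BJ)/def2-SVP; the gap is 6.3 kcal/mol, and the lower barrier is the 3-pyridyl member's.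

From B3LYP/def2-SVP to B3LYP-D3(BJ)/def2-SVP the tert-butyl member's barrier moves by +0.3 kcal/mol and the 3-pyridyl member's by +0.3 kcal/mol: taken as the 3-pyridyl member's barrier less the tert-butyl member's, the gap is -6.3 kcal/mol before the change and after, the same to the tenth.

With 46 pairs of 46 reactions of this class counted, the sizes of the moves have these medians: 0.3 kcal/mol for a barrier, 0.2 kcal/mol for a gap; for eight of ten gaps the move is 0.4 kcal/mol or less; the order that is called at B3LYP/def2-SVP, in 25 pairs, stands at B3LYP-D3(BJ)/def2-SVP in 23, is turned round in none and is too close to call in 2; this pair is one of those counted.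

Where a further pair of the class comes in, take the gap at B3LYP/def2-SVP as the estimate of the gap at B3LYP-D3(BJ)/def2-SVP, usually to within 0.4 kcal/mol; a barrier by itself moves by 0.3 kcal/mol in the median, more than a gap (0.2 kcal/mol) but less than twice as far; what is counted is what the change of level does to a pair's gap, not the error of either level.

With 0.0 kcal/mol, the move of this pair's gap lies within the allowance of 0.4 kcal/mol; and the order stands: the lower barrier is the 3-pyridyl member's at B3LYP/def2-SVP and at B3LYP-D3(BJ)/def2-SVP.

How often such an estimate holds was counted on some computed cases of the class; for further cases it may hold less often.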